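In `C1C[C:2](=[O+:1][BH3-:6])CCO1>>C1C[CH:2]([O:1][BH2:6])CCO1`, the bond to be made is H6-C2 and the bond to be broken is B6-H6: the hydrogen H6 leaves boron B6 and lands on carbon C2. The starting molecule is a cyclic ketone with a boron group on its carbonyl oxygen. The ring is six-membered and holds an ether oxygen. C2 carries the double bond to O1 and two ring methylene groups, and each of these methylene groups is joined through a further methylene group to the ether oxygen. O1 bears a formal positive charge and is bound to B6, which bears a formal negative charge and three hydrogens, H6 among them. In the product, C2 bears the former H6 and C2-O1 drops to a single bond; O1 and B6 carry no formal charge, and two hydrogens remain on B6.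

A card (the numbers of one class's reactions, counted together) of this reaction's class rests on 44 reactions that we have computed ourselves; each is, as drawn, a hydride shift from boron to carbon in the Lewis adduct of a borane and a carbonyl compound; these reactions all start from the adduct of formaldehyde, an aldehyde whose formyl group stands on a saturated carbon, methyl glyoxylate, or a ketone, and borane or dimethylborane, and have their barrier counted from that adduct, not from the free reactants. Measured from the minimum at the reactant end of the path, every barrier here is an electronic energy at ωB97M-V/def2-TZVP//B3LYP-D3(BJ)/def2-SVP in the gas phase. The card's median barrier is 13.2 kcal/mol, and eight of ten of its barriers lie between 11.0 kcal/mol and 14.8 kcal/mol. Tried on its own members, each left out in turn, the median of the others misses the calculated barrier by 1.1 kcal/mol on the mean; 82% of these estimates lie within two kcal/mol. Without this reaction in the count the card's median, its estimate, is 13.2 kcal/mol. This reaction's own calculation finds a barrier of 17.3 kcal/mol. Among the card's barriers this one lies over the upper end of the span that holds eight of ten. The estimate stands 4.1 kcal/mol too low, which is larger than the 1.1 kcal/mol that the card errs by on the mean. At the saddle point, for H6-C2 eight of ten of the card's reactions have 1.95 Å to 2.12 Å, the card estimates 2.06 Å, and the calculation gives 2.08 Å; for B6-H6 eight of ten of the card's reactions have 1.24 Å to 1.26 Å, the card estimates 1.24 Å, and the calculation gives 1.24 Å.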